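Two molecules meet in `C[C:7](F)=[C:3]=O.CC(C)[CH:2]=[O:9]>>CC(C)[C@@H:2]1[C@:7](C)(F)[C:3](=O)[O:9]1`, and each carries its groups at the atoms that react. The ketene `C[C:7](F)=[C:3]=O` has a methyl group and a fluorine atom on C7, and C7 is joined by a double bond to C3, which bears just its terminal oxygen besides. The aldehyde `CC(C)[CH:2]=[O:9]` has a hydrogen and an isopropyl group on C2, and C2 is joined by a double bond to O9.

The step drawn here, read from left to right, is a [2+2] cycloaddition of a ketene with a carbonyl compound to a beta-lactone.

Which bonds are new? Two bonds form. C7-C2 forms between the ketene carbon that holds the methyl group and the fluorine atom and the aldehyde carbon. C3-O9 forms between the central ketene carbon and the aldehyde oxygen.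

What becomes of the double bonds at the reacting atoms? C7-C3 drops to a single bond, and C2-O9 drops to a single bond. The terminal oxygen on C3 keeps its double bond, and every atom of both molecules stays in the one product, `CC(C)[C@H]1OC(=O)[C@@]1(C)F`.

What ring does the product hold? C2 is bonded to C7, C7 to C3, C3 to O9 and O9 back to C2, so a four-membered ring closes. The terminal oxygen on C3 stands outside this ring as a carbonyl group.

What does each ring atom carry? C7 has four neighbours: the methyl group, the fluorine atom, C2 and C3. It bears no hydrogen. C2 also has four neighbours: its hydrogen, the isopropyl group, O9 and C7. The methyl group and the fluorine atom therefore stand on the ring atom next to the one with the isopropyl group. O9 carries nothing beyond its two ring neighbours, C2 and C3.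

What of the stereocentres? Neither starting molecule has one as drawn. The product is drawn as a single stereoisomer, with two stereocentres, C2 and C7.

A bond's progress is the share made of its change in Wiberg bond order from end to end of the path; the energies, electronic, in the gas phase, at B3LYP-D3(BJ)/def2-SVP, count from the complex of the two partners. 16.7 kcal/mol is the barrier, -42.4 kcal/mol the reaction energy. At the saddle point C7-C2 measures 2.57 Å (bond order 0.26) and C3-O9 measures 1.56 Å (bond order 0.66).

On the mean the two forming bonds have come 45% of their way at the saddle point; the 342 steps of its class computed alike show a median of 34%, eight of ten between 29% and 41%: this step lies over the upper end of that span. These steps split at their median reaction energy, -30.7 kcal/mol: the more downhill half has its saddle points at a median of 32%, the other half at 36%: 4 points apart, the more downhill half the less far along, but step by step the tie is weak (a correlation of +0.33 between reaction energy and progress; under +0.50): in this class the two halves do not part clearly; this step is of the more downhill half. Beside two other classes computed alike, from the most downhill on, each with its median reaction energy and the median of how far the bonds have come at its saddle points: 405 steps of the kind a 1,3-dipolar cycloaddition of a sulfine (a thiocarbonyl oxide) to an alkyne: -57.5 kcal/mol, 30%; this step's own class, 342 steps: -30.7 kcal/mol, 34%; 158 steps of the kind a loss of carbon monoxide from a furan-2,3-dione to an alpha-oxoketene: +18.8 kcal/mol, 69%. Within 7 points of the median of this step's class: there lie eight of ten or more of its steps, and so much a next step of the class has to allow for. At the more reliable ωB97M-V/def2-TZVP the median reaction energy for the 1,3-dipolar cycloaddition of a sulfine to an alkyne would be about -50 kcal/mol in place of -57.5 kcal/mol.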